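`C=[CH:2][C:1](N)=[C:7]=O`

A: What does an amino group on C1 do to a hydrogen shift from C2 to C7 in a vinylketene?

B: Show me the two reactants.

A: The amino member is `C=CC(N)=C=O`, and its reaction is `C=[CH:2][C:1](N)=[C:7]=O>>C=[C:2]=[C:1](N)[CH:7]=O`. The hydrogen member is `C=CC=C=O`. Nothing else differs.

B: Where does the varied group sit relative to the reacting atoms?

A: On C1, the carbon between C2 and C7. H2 is bonded to C2 in the reactant and to C7 in the product. C2-H2 breaks and C7-H2 forms. C1-C2 rises to a double bond and C1-C7 drops to a single bond, as drawn.

B: And the saddle point?

A: The reacting atoms C2, C1, C7 and H2 form a ring of four atoms there, in both members.

B: How high is each barrier? Does the position of H2 between its two carbons differ? Does the step close at a different energy?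

A: Conventions before any energy: unless something else is named, an energy here is an electronic energy at B3LYP-D3/TZVP in the gas phase, and a barrier is counted from the reactant as the data set optimised it on its own. The energies are the RGD1 data set's own, at B3LYP-D3/TZVP; the set assigned each saddle point to its reaction with a trained classifier and reports no path followed from any of them at a DFT level; bond orders and charges are ours, at B3LYP-D3(BJ)/def2-SVP on the data set's geometries.

B: Fine. The barriers, then.

A: For this pair the calculation finds that going from the hydrogen member to the amino member lowers the barrier in electronic energy at B3LYP-D3/TZVP in the gas phase (above the reactant as the data set optimised it on its own) by 13.5 kcal/mol, from 67.9 kcal/mol to 54.4 kcal/mol.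

B: Now the saddle points themselves. What is meant by bond order when you speak of the bonds to H2?

A: A definition: by bond order is meant the Wiberg bond order in the IAO basis, at B3LYP-D3(BJ)/def2-SVP on the data set's geometries.

B: Take C7-H2, then C2-H2, then how evenly the pair changes.

A: One statement covers these: the two members are about the same in the mean share of their change in bond order that the two forming and breaking bonds have made, the share of its change in bond order that C7-H2 has made, the share of its change in bond order that C2-H2 has made and the synchronicity, all at the transition state.

B: And where does each saddle point stand between its reactant and its product?

A: On that, the transition state is central in both members.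

B: That leaves the product side, where the amino group sits on C1, beside the new aldehyde carbon C7. What does each reaction energy come to?

A: The amino member shows a reaction energy for the amino member of 2.3 kcal/mol in electronic energy at B3LYP-D3/TZVP in the gas phase (between the molecules of the two sides, each as the data set optimised it on its own).

B: And the parent?

A: The hydrogen member shows a reaction energy for the hydrogen member of 10.7 kcal/mol in electronic energy at B3LYP-D3/TZVP in the gas phase (between the molecules of the two sides, each as the data set optimised it on its own).

B: Set them side by side.

A: Computed for the two members, the reaction energy in electronic energy at B3LYP-D3/TZVP in the gas phase (between the molecules of the two sides, each as the data set optimised it on its own) for the amino member, 2.3 kcal/mol, is lower than that for the hydrogen member, 10.7 kcal/mol.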